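Student: For `O=[C:7]=[C:8](Cl)Cl.CC[C:2]#[C:1]C>>CC[C:2]1=[C:1](C)[C:7](=O)[C:8]1(Cl)Cl`, which number is the barrier, when one saddle point can be quoted as several?

Tutor: Start with the bonds. Two bonds form, C8-C2 and C7-C1, and no bond breaks. C8-C7 drops to a single bond, and C1-C2, a triple bond in the alkyne, ends as a double bond. On the ketene side, C7 carries the oxygen and C8 the two chlorines; on the alkyne side, C1 carries the methyl group and C2 the ethyl group. C7 ends up joined to C1 and C8 to C2, so a ring closes. That ring has four atoms in the product. As drawn, from left to right, this step is a [2+2] cycloaddition of a ketene with an alkyne to a cyclobutenone.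

Three questions are now open. How high does the saddle point stand above the two separated molecules? What becomes of that figure as we go from one kind of energy to the next? And what becomes of it when other levels are applied to the same structures?

We need a convention for the first figure: energies are given in electronic energy at ωB97M-V/def2-TZVP//B3LYP-D3(BJ)/def2-SVP in the gas phase and a barrier is counted from the separated molecules, unless something else is named. On that footing, the calculation finds an 11.1 kcal/mol barrier above the separated molecules, in electronic energy at ωB97M-V/def2-TZVP//B3LYP-D3(BJ)/def2-SVP in the gas phase.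

Now the kinds of energy, one at a time. Zero-point energy is the vibrational energy that a molecule keeps even in its lowest vibrational state, and bare electronic energy leaves it out. With that term included, the step shows an 11.7 kcal/mol barrier above the separated molecules, in electronic energy with zero-point energy at ωB97M-V/def2-TZVP//B3LYP-D3(BJ)/def2-SVP in the gas phase. At B3LYP-D3(BJ)/def2-SVP in the gas phase, electronic energy with zero-point energy in place of electronic energy moves the barrier, counted from the separated molecules, by 0.6 kcal/mol: the two values count as about the same.

Enthalpy is the next kind, and here the step has an 11.1 kcal/mol barrier above the separated molecules, in enthalpy at ωB97M-V/def2-TZVP//B3LYP-D3(BJ)/def2-SVP in the gas phase. At B3LYP-D3(BJ)/def2-SVP in the gas phase, enthalpy in place of electronic energy moves the barrier, counted from the separated molecules, by 0.0 kcal/mol: the two values count as about the same.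

Free energy comes after that, with a 26.2 kcal/mol barrier above the separated molecules, in free energy (harmonic, 1 atm) at ωB97M-V/def2-TZVP//B3LYP-D3(BJ)/def2-SVP in the gas phase for the step. At B3LYP-D3(BJ)/def2-SVP in the gas phase, free energy (harmonic, 1 atm) in place of electronic energy raises the barrier, counted from the separated molecules, by 15.1 kcal/mol.

The treatment of the low modes is a further choice, and it brings a 25.8 kcal/mol barrier above the separated molecules, in free energy (low modes after Grimme, 1 atm) at ωB97M-V/def2-TZVP//B3LYP-D3(BJ)/def2-SVP in the gas phase. At B3LYP-D3(BJ)/def2-SVP in the gas phase, free energy (low modes after Grimme, 1 atm) in place of electronic energy raises the barrier, counted from the separated molecules, by 14.7 kcal/mol.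

The standard state is the remaining choice. With harmonic modes, the saddle point stands at a 24.4 kcal/mol barrier above the separated molecules, in free energy (harmonic, 1 M) at ωB97M-V/def2-TZVP//B3LYP-D3(BJ)/def2-SVP in the gas phase. At B3LYP-D3(BJ)/def2-SVP in the gas phase, free energy (harmonic, 1 M) in place of electronic energy raises the barrier, counted from the separated molecules, by 13.3 kcal/mol.

With both choices made, the calculation arrives at a 23.9 kcal/mol barrier above the separated molecules, in free energy (low modes after Grimme, 1 M) at ωB97M-V/def2-TZVP//B3LYP-D3(BJ)/def2-SVP in the gas phase. At B3LYP-D3(BJ)/def2-SVP in the gas phase, free energy (low modes after Grimme, 1 M) in place of electronic energy raises the barrier, counted from the separated molecules, by 12.8 kcal/mol.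

Now keep the structures and vary the level. One set of structures, the saddle point and the minima on both sides as optimised at B3LYP-D3(BJ)/def2-SVP, gives a barrier in electronic energy above the separated molecules in the gas phase of 5.3 kcal/mol at B3LYP-D3(BJ)/def2-SVP, 2.1 kcal/mol at PBE0-D3(BJ)/def2-SVP, 4.1 kcal/mol at PBE0-D3(BJ)/def2-TZVP, 9.1 kcal/mol at ωB97X-D/def2-SVP and 11.1 kcal/mol at ωB97M-V/def2-TZVP.

Each of the other levels can also be read against the level of the geometries. With B3LYP-D3(BJ)/def2-SVP as the reference, PBE0-D3(BJ)/def2-SVP//B3LYP-D3(BJ)/def2-SVP gives a barrier, counted from the separated molecules, that is 3.2 kcal/mol lower, in electronic energy in the gas phase. Next, with B3LYP-D3(BJ)/def2-SVP as the reference, PBE0-D3(BJ)/def2-TZVP//B3LYP-D3(BJ)/def2-SVP gives a barrier, counted from the separated molecules, that is 1.2 kcal/mol lower, in electronic energy in the gas phase. Then, with B3LYP-D3(BJ)/def2-SVP as the reference, ωB97X-D/def2-SVP//B3LYP-D3(BJ)/def2-SVP gives a barrier, counted from the separated molecules, that is 3.8 kcal/mol higher, in electronic energy in the gas phase.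

Where does the step lead? It ends in the ring `CCC1=C(C)C(=O)C1(Cl)Cl`.

The step shows a reaction energy that comes to -53.5 kcal/mol between the minima at the two ends of the path, in electronic energy at B3LYP-D3(BJ)/def2-SVP in the gas phase.

The step has a reaction energy that comes to -53.4 kcal/mol between the minima at the two ends of the path, in electronic energy at ωB97M-V/def2-TZVP//B3LYP-D3(BJ)/def2-SVP in the gas phase.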